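`C[C:8](C)=[CH:7]C(F)(F)F.C1CC1[C:2](=[O:1])[O:10][OH:4]>>C[C:8]1(C)[C@@H:7](C(F)(F)F)[O:4]1.C1CC1[C:2]([OH:1])=[O:10]`

`C[C:8](C)=[CH:7]F.C1CC1[C:2](=[O:1])[O:10][OH:4]>>C[C:8]1(C)[C@H:7](F)[O:4]1.C1CC1[C:2]([OH:1])=[O:10]`

The pair shown is made of two reactions of a single class: from left to right as drawn, an epoxidation of an alkene by a peracid (the Prilezhaev reaction) each time.

One group separates the two reactions: the trifluoromethyl member carries a trifluoromethyl group on C7, and the fluoro member carries a fluorine atom on C7. The left-hand side of each reaction holds two molecules. One is an alkene with a double bond between C8 and C7, where C8 bears two methyl groups and C7 bears one hydrogen and the changed group. The other is the peracid: C2 bears a cyclopropane ring, is doubly bonded to O1 and singly bonded to O10, while O10 is bonded to O4 and O4 to H4. The right-hand side of each reaction holds an epoxide, its ring closed by C7, C8 and O4, and a carboxylic acid in which C2 is doubly bonded to O10 and singly bonded to O1, with the former H4 on O1. Three bonds are new on the right-hand side: C8-O4, C7-O4 and H4-O1. Two are gone: O4-H4 and O4-O10. C8-C7 drops to a single bond, C2-O1 drops to a single bond, and O10-C2 rises to a double bond. The changed group sits directly on C7, an atom whose bonds change: on an alkene carbon on the left-hand side and on a ring carbon of the epoxide on the right-hand side.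

The four numbers rest on the structures optimised in the gas phase; a difference of 1.0 kcal/mol or less is too close to call; above that, the lower reaction energy is the more negative or less positive one; one definition serves both members: right-hand side less left-hand side, taken between the separate, relaxed molecules of the two sides; the four reaction energies are electronic energies, computed at B3LYP-D3(BJ)/def2-SVP. In the gas phase the trifluoromethyl member shows a reaction energy of -48.7 kcal/mol, the fluoro member one of -55.3 kcal/mol: the fluoro member is lower in reaction energy by 6.6 kcal/mol. Taken in a conductor-like polarizable continuum model of acetonitrile, the reaction energy is -50.6 kcal/mol in the trifluoromethyl member's case and -58.2 kcal/mol in the fluoro member's: a difference of 7.6 kcal/mol, and the fluoro member lies lower. The difference, the fluoro member's reaction energy less the trifluoromethyl member's, is itself a reaction energy: that of a formal exchange, the fluoro member's reaction run forwards and the trifluoromethyl member's run backwards. From the gas phase to the conductor-like model of acetonitrile, -1.9 kcal/mol is the shift of the trifluoromethyl member's reaction energy and -2.9 kcal/mol that of the fluoro member's; the difference reads -6.6 kcal/mol in the gas phase and -7.6 kcal/mol in the conductor-like model of acetonitrile and so changes by 1.0 kcal/mol. Within the class (570 counted pairs from 412 reactions), signs aside, the median is 2.7 kcal/mol for a reaction energy's shift and 0.3 kcal/mol for a difference's change, and 0.8 kcal/mol bounds the change in eight pairs out of ten; a lower member is named in the gas phase in 314 pairs; in the conductor-like model of acetonitrile that member stays lower in 288, gives way in none, and the call is too close in 26; that count includes this pair. Looking ahead to the next pair of this class, the difference in the gas phase serves as the estimate in the conductor-like model of acetonitrile, to within 0.8 kcal/mol eight times out of ten; in 288 of the 314 ranked pairs the lower member stays the same; the 0.3 kcal/mol of a difference compares with 2.7 kcal/mol for a reaction energy on its own: at least double; whether the continuum model is right in itself, these counts do not say. For this pair the rule is off by 1.0 kcal/mol, a miss outside the 0.8 kcal/mol that covers eight pairs in ten; the fluoro member stays the lower member, in the gas phase and in the conductor-like model of acetonitrile.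

How often such an estimate holds was counted on some computed cases of the class; for further cases it may hold less often.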